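Bonds to make and break in `CC[C:2](CC(F)(F)F)([CH2:5]C)[S@:7](C)=[O:4]>>CC/[C:2](CC(F)(F)F)=[CH:5]\C.C[S:7][OH:4]`: H5-O4 forms, H5-C5 breaks, C2-S7 breaks.

The step drawn here, read from left to right, is a sulfoxide syn elimination.

The left side is one molecule, the sulfoxide `CC[C:2]([CH2:5]C)(CC(F)(F)F)[S@:7](C)=[O:4]`. Its C2 carries four groups: an ethyl group, a trifluoroethyl group joined through its methylene carbon, the sulfur S7, and a second ethyl group whose methylene carbon is C5. S7 is a stereocentre as drawn, with a methyl group and the oxygen O4 on it. H5 is one of the two hydrogens on C5, the carbon next to the one that bears sulfur.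

The right side has two separate molecules. One is the alkene `C/[CH:5]=[C:2](\CC)CC(F)(F)F`, where C5-C2 rises to a double bond. In it, C2 bears an ethyl group and the trifluoroethyl group, while C5 bears a methyl group and one hydrogen. As drawn, that methyl group and the ethyl group on C2 are cis. The other molecule is methanesulfenic acid, `C[S:7][OH:4]`, where S7-O4 drops to a single bond, with a methyl group on S7 and O4 between S7 and H5, the hydrogen that passes from C5.

A reaction energy is the difference between the separate, relaxed molecules of the two sides; both levels are run on one set of geometries, from B3LYP-D3(BJ)/def2-SVP; electronic energies in the gas phase are used throughout.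

This step's reaction energy reads 9.6 kcal/mol at B3LYP-D3(BJ)/def2-SVP and 13.1 kcal/mol at ωB97M-V/def2-TZVP; the shift is +3.5 kcal/mol.

Among the 121 steps counted for this class, the same change of level shifts the reaction energy by +6.0 kcal/mol in the median, by +4.6 kcal/mol to +7.3 kcal/mol in eight of ten; this step, not one of those counted, lies under that span.

On a further step of the class, its reaction energy at B3LYP-D3(BJ)/def2-SVP plus 6.0 kcal/mol stands for the one at ωB97M-V/def2-TZVP, usually to within 1.4 kcal/mol (how far that span reaches from its median); it is the shift's spread that the margin measures: how near either level comes to the true value is another matter.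

On this step: 9.6 kcal/mol plus 6.0 kcal/mol gives 15.6 kcal/mol; at ωB97M-V/def2-TZVP the calculation gives 13.1 kcal/mol; the two values lie 2.5 kcal/mol apart, outside the margin; taken over unchanged, the value at B3LYP-D3(BJ)/def2-SVP would lie 3.5 kcal/mol from the one at ωB97M-V/def2-TZVP.

How often such an estimate holds was counted on some computed cases of the class; for further cases it may hold less often.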